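`[BH3-:4][NH3+:7].N#Cc1cccc(C[CH:5]=[O:3])c1`

Two bonds have to be made and two broken, all four of them to hydrogen: H7-O3 and H4-C5 form, while H7-N7 and B4-H4 break. In the aldehyde, C5-O3 drops to a single bond. The molecule that gives up both hydrogens is ammonia borane, `[BH3-:4][NH3+:7]`, drawn with a formal negative charge on B4 and a formal positive charge on N7. B4 carries three hydrogens, H4 among them, and N7 carries three hydrogens, H7 among them. B4 and N7 are joined directly, and that link is drawn as a single bond on both sides of the equation. The partner is the aldehyde `N#Cc1cccc(C[CH:5]=[O:3])c1`. C5 is its carbonyl carbon and O3 its carbonyl oxygen. Besides O3, C5 bears one hydrogen that takes no part in the bond changes, and a methylene group. That methylene group links C5 to a benzene ring, and the ring carries a cyano group meta to the methylene group. None of the bonds of the methylene group, the ring or the cyano group changes in the reaction as drawn. The boron product, `[BH2:4][NH2:7]`, is aminoborane: B4 and N7 each keep two hydrogens, and the drawing has no formal charges. The organic product, `N#Cc1cccc(C[CH2:5][OH:3])c1`, is a primary alcohol: C5 now carries two hydrogens, and O3 carries the former H7 as its hydroxyl hydrogen. The methylene group still stands next to C5, so a two-carbon chain joins the ring to the hydroxyl group. The cyano group stays on the ring, meta to that chain. As drawn, this reaction is a transfer of two hydrogens from an amine borane to a carbonyl group; a card of that class is counted over 43 such reactions that we have computed ourselves, each with a path that joins its two ends; all of them pair ammonia borane or an amine borane with an aliphatic aldehyde. At ωB97M-V/def2-TZVP//B3LYP-D3(BJ)/def2-SVP in the gas phase, all energies are electronic; a barrier counts from the separated molecules. On the card the middle eight tenths of the barriers run from 0.8 kcal/mol to 5.4 kcal/mol, around a median of 2.9 kcal/mol. How far such an estimate carries, the members show: left out in turn and given the median of the others, they are missed by 1.8 kcal/mol on the mean; for 65% of them the estimate lies within two kcal/mol. The card's estimate for this reaction, made without it, comes to 3.2 kcal/mol. Calculated, the barrier is 0.8 kcal/mol. Among the card's barriers this one lies at the lower edge of the span that holds eight of ten. The estimate came out 2.4 kcal/mol too high, a miss larger than the card's mean error of 1.8 kcal/mol. At the saddle point, H7-O3 measures 1.33 Å to 1.41 Å in eight of ten of the card's reactions, 1.38 Å by the card's estimate and 1.38 Å in the calculation; H4-C5 measures 1.36 Å to 1.42 Å in eight of ten of the card's reactions, 1.40 Å by the card's estimate and 1.38 Å in the calculation; H7-N7 measures 1.13 Å to 1.16 Å in eight of ten of the card's reactions, 1.14 Å by the card's estimate and 1.14 Å in the calculation; B4-H4 measures 1.35 Å to 1.38 Å in eight of ten of the card's reactions, 1.37 Å by the card's estimate and 1.38 Å in the calculation. Judged by how far the bond changes have come, the transition state is early.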